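`[CH:2]#[N+:8][CH2-:5].c1ccc(CC[C:3]#[CH:4])cc1>>c1ccc(CC[C:3]2=[CH:4][CH2:5][N:8]=[CH:2]2)cc1`

`[CH:2]#[N+:8][CH2-:5].C1COC(C[C:3]#[CH:4])O1>>C1COC(C[C:3]2=[CH:4][CH2:5][N:8]=[CH:2]2)O1`

Each of the two reactions drawn here, read from left to right, is a 1,3-dipolar cycloaddition of a nitrile ylide to an alkyne.

One group is all that changes between the two drawings: the benzyl member has a benzyl group where the 1,3-dioxolan-2-yl member has a 1,3-dioxolan-2-yl group. The benzyl group is a methylene carrying a phenyl ring. The 1,3-dioxolan-2-yl group is a five-membered ring of three carbons and two oxygens, attached through the carbon that lies between the oxygens. Each member starts from the same nitrile ylide, a chain of three atoms: C2, a carbon with one hydrogen, is triple-bonded to the positively charged nitrogen N8, and N8 is joined to the negatively charged methylene carbon C5. The partner in each member is a terminal alkyne, with C4 as the end carbon bearing hydrogen and C3 as the inner carbon. In both members C2-C3 forms and C5-C4 forms, and no bond breaks. C3-C4 is triple in the alkyne and double in the product. The changed group sits on no reacting atom but on a neighbour of one: a methylene stands on C3, and the group stands on that methylene. Each product is a five-membered ring of C2, C3, C4, C5 and N8, with a double bond at C3-C4 and another from N8 to C2, and it keeps its side chain on C3.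

All barriers here come from one level, B3LYP-D3(BJ)/def2-SVP, in the gas phase; gaps of 1.0 kcal/mol or less are left uncalled; one set of geometries, from B3LYP-D3(BJ)/def2-SVP, serves both kinds of energy, and the harmonic frequencies come from there too; for either member a barrier is the height above the separated molecules; a free energy here means 298.15 K and an ideal gas at 1 atm for every molecule; two freely moving molecules have become one body at the saddle point, which trades translation and rotation for vibration, and the free energy counts this trade where the electronic energy does not.

For the benzyl member the barrier in electronic energy is 5.4 kcal/mol, for the 1,3-dioxolan-2-yl member it is 7.8 kcal/mol: the benzyl member has the lower barrier, by 2.4 kcal/mol.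

The benzyl member's barrier stands at 18.8 kcal/mol and the 1,3-dioxolan-2-yl member's at 18.2 kcal/mol in free energy; with 0.6 kcal/mol between the two, the barriers are too close to call.

The benzyl member's barrier moves by +13.4 kcal/mol from electronic energy to free energy, the 1,3-dioxolan-2-yl member's by +10.4 kcal/mol; the gap between the two, counted as the 1,3-dioxolan-2-yl member's barrier less the benzyl member's, changes from +2.4 kcal/mol to -0.6 kcal/mol, by 3.0 kcal/mol.

Over 164 counted pairs, made of 191 reactions of this class, by size, the median move is 12.4 kcal/mol for a barrier and 0.5 kcal/mol for a gap, and eight gaps of ten move by 1.1 kcal/mol or less; where the gap is called in electronic energy, in 113 pairs, the order holds in free energy in 100, turns in 1 and is too close to call in 12; this pair is one of those counted.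

Should a further pair of this class come up, take the gap in electronic energy as the estimate of the gap in free energy, usually to within 1.1 kcal/mol; against a gap's 0.5 kcal/mol, a barrier's own median move is 12.4 kcal/mol: twice as much or more; how true the harmonic treatment is lies outside these numbers.

Worked on this pair: a move of 3.0 kcal/mol, beyond the allowance of 1.1 kcal/mol; and the order that is called in electronic energy cannot be called in free energy.

How often such an estimate holds was counted on some computed cases of the class; for further cases it may hold less often.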